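How much of the new ring exists by the time this step reaches its saddle point, and what does getting there cost?

The reaction as drawn: `COC(=O)[C:2]#[N+:6][O-:5].C[C:7](C1CC1)=[S:9]>>COC(=O)[C:2]1=[N:6][O:5][C@:7](C)(C2CC2)[S:9]1`.

The step drawn here, read from left to right, is a 1,3-dipolar cycloaddition of a nitrile oxide to a thiocarbonyl group.

Partner A is `COC(=O)[C:2]#[N+:6][O-:5]`, which bears C2, O5 and N6, and partner B is `C[C:7](=[S:9])C1CC1`, which bears C7 and S9.

Start with the drawing. On the left, C2 carries the ester group and is triple-bonded to N6, which has a formal positive charge, and O5 has a formal negative charge. In the other molecule, C7 carries a methyl group and a cyclopropyl ring and is double-bonded to S9. Two bonds form, C2-S9 and O5-C7. The product ring holds five atoms: C2, N6, O5, C7 and S9. C2-N6 is triple on the left and double on the right, and S9-C7 drops to a single bond.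

So, the open questions. How long are the two new contacts at the saddle point, and how much bond order do they have? What has happened inside each partner by then?

The optimised saddle point has C2-S9 at 2.43 Å and O5-C7 at 2.47 Å at the transition state. For comparison, the closed ring has a C2-S9 distance of 1.77 Å at the product end of the path and an O5-C7 distance of 1.46 Å.

Next, progress in bond order. For this, the charges are IAO charges and the bond orders are of Wiberg's kind, in the IAO basis, at B3LYP-D3(BJ)/def2-SVP. C2-S9 stands at 27% of its change in bond order at the transition state, and O5-C7 stands at 18% of its change in bond order. On average the two forming bonds stand at 22% of their change in bond order, and the saddle point is early. Inside the partners, the same structure has C2-N6 with a bond order of 2.08 at the transition state, S9-C7 with a bond order of 1.56 and N6-O5 with a bond order of 1.46.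

Does the path pause anywhere? Along the path the bonds change in one stage.

Now the energies. Here the level is ωB97M-V/def2-TZVP//B3LYP-D3(BJ)/def2-SVP in the gas phase, energies are told in electronic energy and a barrier is measured from the separated molecules, save where something else is named. What does each partner pay to bend into its saddle-point shape? Partner A takes 12.4 kcal/mol of electronic energy to distort partner A into its transition-state shape at B3LYP-D3(BJ)/def2-SVP in the gas phase. Partner B takes 2.0 kcal/mol of electronic energy to distort partner B into its transition-state shape at B3LYP-D3(BJ)/def2-SVP in the gas phase. Against those costs stands an electronic interaction energy of -13.4 kcal/mol between the two distorted partners at the transition state at B3LYP-D3(BJ)/def2-SVP in the gas phase.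

How high is the saddle point, then? The step has a barrier of 5.1 kcal/mol above the separated molecules, in electronic energy at ωB97M-V/def2-TZVP//B3LYP-D3(BJ)/def2-SVP in the gas phase. And where does it end? With a -46.9 kcal/mol reaction energy between the separate, relaxed molecules of the two sides, in electronic energy at ωB97M-V/def2-TZVP//B3LYP-D3(BJ)/def2-SVP in the gas phase.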